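The step is drawn as `C/[N:1]=[C:6](\C)[O:4][c:3]1cccc(Br)c1>>C[N:1]([C:6](C)=[O:4])[c:3]1cccc(Br)c1`. On the left, N1 carries a methyl group and stands in a double bond to C6. C6 carries another methyl group and O4, and O4 links C6 to C3, a carbon of a benzene ring. That ring holds a bromine atom meta to C3. On the right, C3 is bonded to N1, N1 keeps its methyl group, and C6 keeps its methyl group beside O4.

As drawn, from left to right, this step is a Chapman rearrangement.

Reading the two drawings against each other, C3-N1 forms and C3-O4 breaks in the same step, so the ring passes from O4 to N1. O4-C6 rises to a double bond and C6-N1 drops to a single bond.

How high is the saddle point that separates these two structures? Energies are given in electronic energy at ωB97M-V/def2-TZVP//B3LYP-D3(BJ)/def2-SVP in the gas phase, unless something else is named, and a barrier is counted from the reactant at its lowest located minimum. For this shift of the ring, the calculation finds a 39.8 kcal/mol barrier in electronic energy above the reactant at its lowest located minimum at ωB97M-V/def2-TZVP//B3LYP-D3(BJ)/def2-SVP in the gas phase.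

From where else can that climb be counted? The reactant is one molecule, and the path through this saddle point begins in a minimum of its own at the reactant end. The count from that minimum yields a 39.8 kcal/mol barrier in electronic energy above the minimum at the reactant end of the path at ωB97M-V/def2-TZVP//B3LYP-D3(BJ)/def2-SVP in the gas phase.

What becomes of the number when the geometries stay as they are and only the method of the energy changes? The barrier in electronic energy above the reactant at its lowest located minimum in the gas phase, always with the saddle point and the minima on both sides as optimised at B3LYP-D3(BJ)/def2-SVP, comes to 39.6 kcal/mol at B3LYP-D3(BJ)/def2-SVP, 39.4 kcal/mol at B3LYP-D3(BJ)/def2-TZVP, 42.6 kcal/mol at M06-2X/def2-TZVP and 39.8 kcal/mol at ωB97M-V/def2-TZVP.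

How does each of the other levels stand against the level of the geometries? For the basis set alone, going from B3LYP-D3(BJ)/def2-SVP to B3LYP-D3(BJ)/def2-TZVP//B3LYP-D3(BJ)/def2-SVP, in electronic energy in the gas phase, moves the barrier, counted from the reactant at its lowest located minimum, by 0.2 kcal/mol, which counts as about the same. For the change of method and basis set, going from B3LYP-D3(BJ)/def2-SVP to M06-2X/def2-TZVP//B3LYP-D3(BJ)/def2-SVP, in electronic energy in the gas phase, raises the barrier, counted from the reactant at its lowest located minimum, by 3.0 kcal/mol.

What does a continuum around the molecule do to the count? Two models of acetonitrile are at hand. With the first, going from the gas phase to a conductor-like polarizable continuum model of acetonitrile at B3LYP-D3(BJ)/def2-SVP, in electronic energy, lowers the barrier, counted from the reactant at its lowest located minimum, by 2.9 kcal/mol. With the second, going from the gas phase to the SMD (solvation model based on density) continuum model of acetonitrile at B3LYP-D3(BJ)/def2-SVP, in electronic energy, lowers the barrier, counted from the reactant at its lowest located minimum, by 3.5 kcal/mol.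

And with toluene in place of acetonitrile? Here too there are two models. The first case reads as follows in the computed energies: going from the gas phase to a conductor-like polarizable continuum model of toluene at B3LYP-D3(BJ)/def2-SVP, in electronic energy, lowers the barrier, counted from the reactant at its lowest located minimum, by 1.6 kcal/mol. In the second case, going from the gas phase to the SMD (solvation model based on density) continuum model of toluene at B3LYP-D3(BJ)/def2-SVP, in electronic energy, lowers the barrier, counted from the reactant at its lowest located minimum, by 2.1 kcal/mol.

Where does the step lead? The path ends at `C[C:6](=[O:4])[N:1](C)[c:3]1cccc(Br)c1`, with the ring on N1 and O4 on C6 alone.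

The step has a reaction energy of -17.6 kcal/mol in electronic energy between the minima at the two ends of the path at ωB97M-V/def2-TZVP//B3LYP-D3(BJ)/def2-SVP in the gas phase.

The path has a reaction energy of -18.9 kcal/mol in electronic energy between the minima at the two ends of the path at B3LYP-D3(BJ)/def2-SVP in the gas phase.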